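`CC/[CH:8]=[N+:2](/C)[O-:6].O=C1OC[CH:7]=[CH:9]1>>CC[C@@H:8]1[N:2](C)[O:6][C@H:9]2C(=O)OC[C@@H:7]12`

`C/[CH:8]=[N+:2](/C)[O-:6].O=C1OC[CH:7]=[CH:9]1>>C[C@H:8]1[N:2](C)[O:6][C@@H:9]2C(=O)OC[C@H:7]12`

The pair shown is made of two reactions of a single class: each time, from left to right as drawn, a 1,3-dipolar cycloaddition of a nitrone to an alkene.

The ethyl member and the methyl member start from the same partner, a five-membered unsaturated lactone in which C7 and C9 are joined by a double bond, C9 stands next to the carbonyl carbon and C7 next to the ring methylene. Both also have a nitrone in which C8 is doubly bonded to N2, N2 carries a methyl group and a positive formal charge, and O6 carries a negative one. The left-hand side of each reaction is these two separate molecules; the right-hand side is one molecule with two fused five-membered rings that share C7-C9. Two bonds form, C8-C7 and O6-C9, closing the new ring of C8, N2, O6, C9 and C7. C8-N2 drops to a single bond, C7-C9 drops to a single bond, and the formal charges on N2 and O6 are gone. The one group that is changed stands on C8: an ethyl group in the ethyl member, a methyl group in the methyl member. It sits directly on an atom whose bonds change: on the left-hand side at the double bond to N2, on the right-hand side on the ring carbon bonded to C7 and N2.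

Neither the kind of energy nor the medium changes: each number is an electronic reaction energy in the gas phase; a difference of 1.0 kcal/mol or less is too close to call; above that, the lower reaction energy is the more negative or less positive one; structures are not part of the comparison: reactants and products are those optimised at B3LYP-D3(BJ)/def2-SVP for both levels; for both members the reaction energy is taken between the separate, relaxed molecules of the two sides, right-hand side less left-hand side.

The ethyl member's reaction energy at B3LYP-D3(BJ)/def2-SVP amounts to -23.2 kcal/mol, the methyl member's to -22.3 kcal/mol; the two differ by 0.9 kcal/mol: too close to call.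

The ethyl member has a reaction energy of -26.2 kcal/mol at ωB97M-V/def2-TZVP, the methyl member one of -25.1 kcal/mol, so that the ethyl member lies 1.1 kcal/mol lower.

The methyl member's reaction energy less the ethyl member's equals the energy of an exchange on paper, in which the methyl member's reaction runs forwards and the ethyl member's backwards.

The step from B3LYP-D3(BJ)/def2-SVP to ωB97M-V/def2-TZVP changes the reaction energy of the ethyl member by -3.0 kcal/mol and that of the methyl member by -2.8 kcal/mol; the difference reads +0.9 kcal/mol at B3LYP-D3(BJ)/def2-SVP and +1.1 kcal/mol at ωB97M-V/def2-TZVP and so changes by 0.2 kcal/mol.

For 534 counted pairs from 643 reactions of the class, this change of level shifts a reaction energy by 3.7 kcal/mol and the difference within a pair by 0.8 kcal/mol, median sizes; in eight pairs out of ten the difference changes by at most 1.6 kcal/mol; ranking is possible at B3LYP-D3(BJ)/def2-SVP for 385 pairs: at ωB97M-V/def2-TZVP the ranking comes out the same in 341, opposite in 1, too close to call in 43; this pair was itself counted for the class.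

If a further pair from the class is to be judged, the difference at ωB97M-V/def2-TZVP can be put equal to the one at B3LYP-D3(BJ)/def2-SVP, a rule that is off by 1.6 kcal/mol or less eight times out of ten; the ranking is kept in 341 of 385 ranked pairs; a difference changes by 0.8 kcal/mol in the median, a reaction energy on its own shifts by 3.7 kcal/mol: at least twice as much; the accuracy of either level is not what these counts test.

Carried over unchanged, this pair's difference would be off by 0.2 kcal/mol, within the 1.6 kcal/mol allowed; no ranking can be given at B3LYP-D3(BJ)/def2-SVP; at ωB97M-V/def2-TZVP the ethyl member is the lower.

How often such an estimate holds was counted on some computed cases of the class; for further cases it may hold less often.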